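Let us start with what stands on the board. In `C[C:3](N)=[O:6]` the carbonyl carbon C3 carries a methyl group and an amino group and is doubly bonded to O6. Its partner, `[NH2:2][NH2:9]`, has two nitrogens, N2 and N9, joined by a single bond, and each of them bears two hydrogens. We mark one hydrogen on each nitrogen, H2 on N2 and H9 on N9.

On the right-hand side we draw `C[CH:3](N)[OH:6]` and `[H]/[N:2]=[N:9]\[H]`. Reading across the arrow, H9 now sits on carbon and H2 on oxygen. The bond C3-H9 forms and the bond O6-H2 forms. The bond N9-H9 breaks and the bond N2-H2 breaks. The bond C3-O6 drops to a single bond, and N9-N2 rises to a double bond. Two hydrogens are handed from one molecule to the other in the same step, and the nitrogen fragment leaves with its remaining hydrogens on the same side of the new double bond.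

Now we count the atoms that take part: C3, O6, H2, N2, N9, H9. At the saddle point these reacting atoms form a ring of six.

What remains open is a matter of energy. How high does this saddle point lie above the two separate molecules? How much does that height move when we keep the structures and change the functional and the basis set? And where do the products lie?

We fix our convention before any value goes on the board: the level is B3LYP-D3(BJ)/def2-SVP in the gas phase and the energies are given in electronic energy, unless something else is named; a barrier is counted from the separated molecules.

For the level at which the structures were optimised, the calculation gives a barrier of 48.9 kcal/mol in electronic energy above the separated molecules at B3LYP-D3(BJ)/def2-SVP in the gas phase. For the products it gives a reaction energy of 33.8 kcal/mol in electronic energy between the separate, relaxed molecules of the two sides at B3LYP-D3(BJ)/def2-SVP in the gas phase.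

Next we take the other two functionals in turn and leave every structure as it was optimised. With the one we write down next, the calculation gives a barrier of 59.6 kcal/mol in electronic energy above the separated molecules at M06-2X/def2-TZVP//B3LYP-D3(BJ)/def2-SVP in the gas phase. Set against the starting value, going from B3LYP-D3(BJ)/def2-SVP to M06-2X/def2-TZVP//B3LYP-D3(BJ)/def2-SVP, in electronic energy in the gas phase, raises the barrier, counted from the separated molecules, by 10.7 kcal/mol. For the two sides of the arrow the same calculation gives a reaction energy of 32.3 kcal/mol in electronic energy between the separate, relaxed molecules of the two sides at M06-2X/def2-TZVP//B3LYP-D3(BJ)/def2-SVP in the gas phase.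

Then the remaining functional, for which the calculation gives a barrier of 60.7 kcal/mol in electronic energy above the separated molecules at ωB97M-V/def2-TZVP//B3LYP-D3(BJ)/def2-SVP in the gas phase. The products come out with a reaction energy of 32.3 kcal/mol in electronic energy between the separate, relaxed molecules of the two sides at ωB97M-V/def2-TZVP//B3LYP-D3(BJ)/def2-SVP in the gas phase. As for the barrier against our starting value, going from B3LYP-D3(BJ)/def2-SVP to ωB97M-V/def2-TZVP//B3LYP-D3(BJ)/def2-SVP, in electronic energy in the gas phase, raises the barrier, counted from the separated molecules, by 11.8 kcal/mol.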